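`F[C:7](/[CH:9]=[CH:6]/CCC[CH:4]=[CH2:8])=[CH2:1]`

I read the groups first. Fluorine sits on C7. C7 carries the methylene end C1 through a double bond and is joined to C9. C9 is double-bonded to C6. C6 carries a chain of three methylene carbons, and that chain ends at C4. C4 is double-bonded to the methylene end C8.

Here is the step as drawn: `F[C:7](/[CH:9]=[CH:6]/CCC[CH:4]=[CH2:8])=[CH2:1]>>F[C:7]1=[CH:9][C@H:6]2CCC[C@H:4]2[CH2:8][CH2:1]1`. The step drawn here, read from left to right, is an intramolecular Diels-Alder reaction.

Now the bookkeeping. Two bonds form: C6-C4 and C1-C8. C9-C7 rises to a double bond. C6-C9 drops to a single bond. C7-C1 drops to a single bond. C4-C8 drops to a single bond. The product holds a five-membered ring fused to a six-membered ring, and the fluorine stays on the double bond of the six-membered ring.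

What would one expect from the structures alone? The forecaster thought the fluorine on C7 would neither activate nor deactivate the diene much. The forecaster reasoned that the barrier would come mostly from bringing an unactivated alkene onto an unactivated diene. The forecaster expected the tether to bring it somewhat below a comparable intermolecular case. The forecaster reasoned that the tether would hold C4 near C6. It expected C8 to have to swing round to reach C1. It expected C6-C4 to change before C1-C8. It expected the transition state to lie midway between the two ends. It expected one stage, through one transition state, with no intermediate.

Now I turn to the calculation. Unless something else is named, an energy here is an electronic energy at B3LYP-D3(BJ)/def2-SVP in the gas phase and a barrier is counted from the minimum at the reactant end of the path. By bond order is meant the Wiberg bond order in the IAO basis, by charge the IAO charge.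

I keep my eyes on C6-C4 and C1-C8. 1% into the stretch of the path in which the bonds change, the electronic energy at B3LYP-D3(BJ)/def2-SVP in the gas phase stands at 8.8 kcal/mol above the minimum at the reactant end of the path; C6-C4 is 2.71 Å long (bond order 0.05), C1-C8 is 2.68 Å long (0.06).

Where does the transition state lie? The transition state is reached at 44% of the stretch of the path in which the bonds change.

How high is the climb? The calculation gives a barrier of 25.8 kcal/mol at ωB97M-V/def2-TZVP//B3LYP-D3(BJ)/def2-SVP in the gas phase, in electronic energy, above the minimum at the reactant end of the path. Beside it stands a barrier of 20.3 kcal/mol at B3LYP-D3(BJ)/def2-SVP in the gas phase, in electronic energy, above the minimum at the reactant end of the path. The blind forecast of 27.0 kcal/mol for the barrier in electronic energy above the minimum at the reactant end of the path at B3LYP-D3(BJ)/def2-SVP in the gas phase proved 6.7 kcal/mol too high.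

Is that saddle point early or late? The blind forecast that the transition state would be central does not hold: early or late is judged here by the bond orders: on average the two forming bonds have come 37% of their way at the transition state (early under 40%, late over 60%), which makes it early; the place on the way, in per cent of the stretch, is a second measure.

Do the two new bonds change together or one after the other? C6-C4 reaches half of its change at 55% of the stretch of the path in which the bonds change. C1-C8 reaches half of its change at 49% of that stretch. On the sequence, the blind forecast that C6-C4 would change before C1-C8 along the path has the numbers leaning against it: they put C1-C8 ahead, though not by enough on every measure for a firm call.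

How many stages does the path have? The forecast that the path would run in one stage holds: the path runs in one stage.

I go back to C6-C4 and C1-C8 once more. 96% into the stretch of the path in which the bonds change, the electronic energy at B3LYP-D3(BJ)/def2-SVP in the gas phase stands at 20.8 kcal/mol below the minimum at the reactant end of the path; C6-C4 is 1.77 Å long (bond order 0.90), C1-C8 is 1.62 Å long (0.96). At 96% of that stretch the path is not yet at its end: the energy there lies 17.7 kcal/mol above the minimum at the product end of the path. The calculation assigns the step a reaction energy of -38.5 kcal/mol at B3LYP-D3(BJ)/def2-SVP in the gas phase, in electronic energy, between the minima at the two ends of the path.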